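`C[CH:1]=[N+:7]=[N-:4].COC[CH:3]=[C:6](C)C`

Two bonds have to be made here, C1-C6 and N4-C3, in `C[CH:1]=[N+:7]=[N-:4].COC[CH:3]=[C:6](C)C>>COC[C@H:3]1[N:4]=[N:7][C@H:1](C)[C:6]1(C)C`. Nothing is drawn as breaking outright, but C1-N7 drops to a single bond and C6-C3 drops to a single bond, both drawn double on the left. As drawn, from left to right, this step is a 1,3-dipolar cycloaddition of a diazo compound to an alkene.

Reading the left side: in the diazo partner, C1 carries one methyl group and one hydrogen and is double-bonded to N7, which holds the formal positive charge, and N4 at the terminus holds the formal negative charge. In the alkene, C3 carries the methoxymethyl group and one hydrogen, and C6 carries two methyl groups. So C1 has to bond to C6, the carbon with the two methyl groups, and N4 to C3, the carbon with the methoxymethyl group. The drawn product has a ring of five atoms, running C3, N4, N7, C1, C6 and back to C3. N4 and N7 are drawn doubly bonded on both sides of the arrow, and N7 keeps C1 as its other neighbour. C1 and C3 are drawn as stereocentres in the product, each with one hydrogen.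

Two conventions for later me, then the path. Unless something else is named, an energy here is an electronic energy at B3LYP-D3(BJ)/def2-SVP in the gas phase and a barrier is counted from the complex of the two partners. By bond order is meant the Wiberg bond order in the IAO basis.

Where does the transition state lie? The transition state lies at 38% of the stretch of the path in which the bonds change. The atoms to watch there are C1, C6, N4 and C3. Once 38% of the stretch of the path in which the bonds change lies behind, the electronic energy at B3LYP-D3(BJ)/def2-SVP in the gas phase has come to 18.3 kcal/mol above the complex of the two partners; C1-C6 measures 2.28 Å (bond order 0.34), N4-C3 measures 2.27 Å (0.30).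

How high is the barrier? The calculation gives a barrier that comes to 18.3 kcal/mol above the complex of the two partners, in electronic energy at B3LYP-D3(BJ)/def2-SVP in the gas phase. Beside it stands a barrier that comes to 20.3 kcal/mol above the complex of the two partners, in electronic energy at ωB97M-V/def2-TZVP//B3LYP-D3(BJ)/def2-SVP in the gas phase.

How far have the two forming bonds come at the transition state? Early or late is judged here by the bond orders: on average the two forming bonds have come 33% of their way at the transition state (early under 40%, late over 60%), which makes it early; the place on the way, in per cent of the stretch, is a second measure. For the profile as a whole, the path runs in one stage.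

Next look at C1-C6 and N4-C3 once more. Once 75% of the stretch of the path in which the bonds change lies behind, the electronic energy at B3LYP-D3(BJ)/def2-SVP in the gas phase has come to 0.3 kcal/mol above the complex of the two partners; C1-C6 measures 1.83 Å (bond order 0.81), N4-C3 measures 1.92 Å (0.72). At 75% of that stretch the path is not yet at its end: the energy there lies 27.9 kcal/mol above the minimum at the product end of the path. The step has a -27.6 kcal/mol reaction energy between the minima at the two ends of the path, in electronic energy at B3LYP-D3(BJ)/def2-SVP in the gas phase. This step's reaction energy is better taken from ωB97M-V/def2-TZVP, which on the same geometries gives -36.0 kcal/mol.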